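The forecaster had the drawn structures, the list of bonds that change, the level and the medium, and no number from the calculation. The reactant is `C=[C:9](/[CH:2]=[N:7]/N)[CH:8](C)C` and the product is `C=[C:9]=[CH:2][N:7](N)[CH:8](C)C`. In the reactant the isopropyl carbon C8 is bonded to C9, which also carries a terminal methylene group and the hydrazone carbon C2. In the product C8 is bonded to N7, the nitrogen that also bears the amino group. Between the two pictures C8-C9 breaks and C8-N7 forms. C9-C2 rises to a double bond, which makes C9 the middle carbon of an allene, and C2-N7 drops to a single bond. The reacting atoms C8, C9, C2 and N7 make a ring of four atoms at the saddle point.

The forecaster reasoned that a saturated alkyl carbon shifting from one end of a three-atom unit to the other in a single step would be electronically disfavoured if C8 kept its arrangement. It thought that inversion at C8 would be geometrically awkward for a secondary carbon bridging two atoms so close to each other. The forecaster judged that the amino group and the methyl groups would do nothing much to stabilise the migrating carbon, so it expected a very high barrier. The forecaster argued that the product should lie above the reactant in energy, because a conjugated system would be traded for an allene and a plain hydrazine nitrogen. The forecaster concluded that the transition state should look like the product, and it expected a late one. It pictured C8 bridging with two long partial bonds, and it expected the bond to nitrogen to be the shorter of the two.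

Now the geometry. The saddle point shows C8-N7 at 2.29 Å and C8-C9 at 2.45 Å at the transition state. How much bonding is there in those two contacts? For what follows, bond orders are Wiberg bond orders in the IAO basis and charges are IAO charges, at B3LYP-D3(BJ)/def2-SVP on the data set's geometries. The calculation gives a bond order of 0.34 for C8-N7 at the transition state and a bond order of 0.35 for C8-C9. The other two sides of the ring show a bond order of 1.51 for C9-C2 and a bond order of 1.39 for C2-N7. On how far each has come: C8-N7 has made 36% of its change in bond order, and C8-C9 has made 64% of its change in bond order. On the pair: the two forming and breaking bonds have made 50% of their change in bond order on average.

Next the energies, where the level is B3LYP-D3/TZVP in the gas phase and the energies are given in electronic energy, unless something else is named; a barrier is counted from the reactant as the data set optimised it on its own. The energies are the RGD1 data set's own, at B3LYP-D3/TZVP; the set assigned the saddle point to this reaction with a trained classifier and reports no path followed from it at a DFT level; bond orders and charges are ours, at B3LYP-D3(BJ)/def2-SVP on the data set's geometries. The calculation gives a barrier of 92.8 kcal/mol in electronic energy at B3LYP-D3/TZVP in the gas phase (above the reactant as the data set optimised it on its own). Between the two sides it gives a 27.2 kcal/mol reaction energy in electronic energy at B3LYP-D3/TZVP in the gas phase (between the molecules of the two sides, each as the data set optimised it on its own). For the way back it gives a reverse barrier of 65.6 kcal/mol in electronic energy at B3LYP-D3/TZVP in the gas phase (above the product as the data set optimised it on its own).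

That leaves the verdicts, item by item. On the height of the climb: the blind forecast of 52.0 kcal/mol for the barrier in electronic energy at B3LYP-D3/TZVP in the gas phase (above the reactant as the data set optimised it on its own) came out 40.8 kcal/mol too low. On the character of the saddle point: the blind forecast that the transition state would be late does not hold: this is a central transition state. On the new bond to nitrogen: the blind forecast of 2.05 Å for C8-N7 at the transition state came out 0.24 Å too short. On the bond to carbon: the forecast of 2.25 Å for C8-C9 came out 0.20 Å too short.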